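Student: What happens, bond by bond, when these two partners react: `FC(F)(F)[C:7]#[N+:8][S-:1].C[C:6]1=[CH:2]CCCC1=O>>C[C@@:6]12C(=O)CCC[C@@H:2]1[C:7](C(F)(F)F)=[N:8][S:1]2`?

Tutor: Begin with the bonds that have to be made. C7-C2 and S1-C6 are the two new bonds, and the drawing shows no bond breaking. Two further bonds change on the way across the arrow: C2-C6 drops to a single bond, and C7-N8, drawn as a triple bond on the left, is drawn as a double bond on the right.

Now read the partners one at a time. In `FC(F)(F)[C:7]#[N+:8][S-:1]` the trifluoromethyl group sits on C7, C7 is bonded to N8, and N8 is bonded to S1. N8 carries a formal positive charge and S1 a formal negative one. The other partner, `C[C:6]1=[CH:2]CCCC1=O`, is a six-membered ring with a ketone group. C6 bears a methyl group and stands next to the ketone carbon, while C2 bears one hydrogen. The chain C7, N8, S1 meets the ring double bond at both ends: C7 joins C2, and S1 joins C6.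

The product `C[C@:6]12[S:1][N:8]=[C:7](C(F)(F)F)[C@H:2]1CCCC2=O` has a five-membered ring fused to the six-membered ring. In it N8 and S1 carry no formal charge, S1 stays bonded to N8, and the trifluoromethyl group stays on C7.

As drawn, from left to right, this step is a 1,3-dipolar cycloaddition of a nitrile sulfide to an alkene.

Two conventions are needed for the walk along the path. Here energies are given in electronic energy at B3LYP-D3(BJ)/def2-SVP in the gas phase, unless something else is named, and a barrier is counted from the complex of the two partners. Also, the bond orders are of Wiberg's kind, in the IAO basis and the charges are IAO charges.

Where does the transition state lie? The transition state lies at 24% of the stretch of the path in which the bonds change. Judged by how far the bond changes have come, the transition state is early.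

At that place, look at the atom pairs C7 and C2, S1 and C6. 24% into the stretch of the path in which the bonds change, the electronic energy at B3LYP-D3(BJ)/def2-SVP in the gas phase stands at 6.5 kcal/mol above the complex of the two partners; C7-C2 is 2.24 Å long (bond order 0.26), S1-C6 is 3.00 Å long (0.15).

How high is the pass? The calculation has a barrier of 6.5 kcal/mol in electronic energy above the complex of the two partners at B3LYP-D3(BJ)/def2-SVP in the gas phase. Beside it stands a barrier of 9.5 kcal/mol in electronic energy above the complex of the two partners at ωB97M-V/def2-TZVP//B3LYP-D3(BJ)/def2-SVP in the gas phase.

Do the two new bonds change together or one after the other? Along the path C7-C2 changes before S1-C6. C7-C2 reaches half of its change at 37% of the stretch of the path in which the bonds change, and S1-C6 reaches half of its change at 53% of that stretch.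

In how many stages does the path run? The path runs in one stage.

Now look again at C7-C2 and S1-C6. 99% into the stretch of the path in which the bonds change, the electronic energy at B3LYP-D3(BJ)/def2-SVP in the gas phase stands at 34.5 kcal/mol below the complex of the two partners; C7-C2 is 1.53 Å long (bond order 0.97), S1-C6 is 2.09 Å long (0.81).

At 99% of that stretch the path is not yet at its end: the energy there lies 5.4 kcal/mol above the minimum at the product end of the path. The step as a whole has a -39.9 kcal/mol reaction energy in electronic energy between the minima at the two ends of the path at B3LYP-D3(BJ)/def2-SVP in the gas phase. With the geometries unchanged, a better level, ωB97M-V/def2-TZVP, gives this step a reaction energy of -52.0 kcal/mol.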